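At the reactant end of the path two separate molecules lie side by side, with every bond as drawn. One is the enamine `C/[CH:7]=[CH:9]/N`, whose carbon-carbon double bond joins C7, the carbon bearing the methyl group, to C9, the carbon bearing the amino group. The other is the imine `C[C:2](=[NH:8])[CH3:6]`, in which C2 is doubly bonded to the nitrogen N8 and carries two methyl groups; one of these is C6, and H6 is one of its hydrogens. The product is `C[C:2]([NH:8][CH:7](C)[CH2:9]N)=[CH2:6]`. Reading the two sides against each other gives the list of changes. N8-C7 forms, and this joins the two molecules. H6-C9 forms, while C6-H6 breaks, so the hydrogen passes from the methyl carbon of the imine to the amino-bearing carbon of the enamine. Around these three events the multiple bonds shift: C6-C2 rises to a double bond, C2-N8 drops to a single bond, and C9-C7 drops to a single bond. The atoms C2, C6, H6, C9, C7 and N8 are thus linked in a closed loop of changing bonds, and in the calculation the reacting atoms form a ring of six atoms at the transition state.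

The drawn structures leave several matters open. Does the hydrogen transfer occur in the same passage as the closure of the bond from nitrogen to carbon, or is there a resting point between them? Where along the path does the transition state lie? How far has each of the three bonds come there? How high is the barrier?

Two conventions are needed to follow the path. On the energies, what follows is electronic energy at B3LYP-D3(BJ)/def2-SVP in the gas phase wherever nothing else is named, with each barrier counted from the complex of the two partners. On the bonding, by bond order is meant the Wiberg bond order in the IAO basis, by charge the IAO charge.

The place to look on the climb is the hydrogen H6 between its two carbons, and the gap between N8 and C7: at 25% of the stretch of the path in which the bonds change the electronic energy at B3LYP-D3(BJ)/def2-SVP in the gas phase is 31.3 kcal/mol above the complex of the two partners, with H6-C9 at 1.80 Å (bond order 0.09), N8-C7 at 2.16 Å (0.17), C6-H6 at 1.13 Å (0.83).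

The next matter is the location of the saddle point, and here the transition state comes at 47% of the stretch of the path in which the bonds change. In terms of bonding, judged by how far the bond changes have come, the transition state is central. For the two bonds being made, H6-C9 and N8-C7 are about equally far along at the transition state. For the hydrogen and its two carbon partners, C6-H6 and H6-C9 are about equally far along at the transition state. As to whether anything interrupts the passage, the path runs in one stage.

The height of this saddle point comes out as a barrier of 43.6 kcal/mol in electronic energy above the complex of the two partners at B3LYP-D3(BJ)/def2-SVP in the gas phase. A single-point evaluation on the same geometries gives a barrier of 48.3 kcal/mol in electronic energy above the complex of the two partners at ωB97M-V/def2-TZVP//B3LYP-D3(BJ)/def2-SVP in the gas phase.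

What remains is the product end of the stretch, where the points of interest are the distance of H6 from its former carbon C6 and the length of the link between nitrogen and carbon: at 99% of the stretch of the path in which the bonds change the electronic energy at B3LYP-D3(BJ)/def2-SVP in the gas phase is 12.3 kcal/mol above the complex of the two partners, with H6-C9 at 1.10 Å (bond order 0.90), N8-C7 at 1.60 Å (0.91), C6-H6 at 2.00 Å (0.04).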